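I start with what the forecaster could see. It had the structures, the bonds that change, the level, the medium and the question. It had no number from the calculation. I read the same drawing in the same order.

The step is `CCC(=O)[C:5]1=[CH:3][CH:1]=[CH:4][C@:2]1(C)[CH:8]=O>>CCC(=O)[C:5]1=[C:2](C)[C@@H:4]([CH:8]=O)[CH:1]=[CH:3]1`.

I read the left side first. The ring has five carbons: C2, C5, C3, C1 and C4. C2 is the saturated ring carbon. It carries a methyl group and a formyl group, and C8 is the formyl carbon. C5 carries the ketone side chain. The ring double bonds are C3-C5 and C4-C1.

Now the right side. C4 is the saturated ring carbon, and it holds the formyl group. C2 keeps its methyl group. C5 keeps the ketone side chain. C8-C2 breaks. C8-C4 forms. C2-C5 rises to a double bond, and C1-C3 rises to a double bond. C4-C1 drops to a single bond, and C3-C5 drops to a single bond. I commit to that reading.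

The step drawn here, read from left to right, is a [1,5]-sigmatropic shift of an acyl group around a cyclopentadiene ring.

What would the forecaster make of this? The forecaster reasoned that the migrating carbon would be held between C2 and C4 by a delocalised array. It thought the formyl carbonyl would overlap with the diene pi system. It thought that carbonyl would help to stabilise the two partial bonds. The forecaster judged an acyl shift to be far easier than a methyl shift on the same ring. It expected a barrier well below that of a simple alkyl shift. The forecaster concluded with a single figure for that barrier.

It expected both partial bonds to be long and nearly equal at the transition state. It reasoned that the step should run mildly downhill. It inferred that C8-C2 should be slightly shorter than C8-C4. The forecaster judged the position of the transition state to be central.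

Now I turn to the calculation. Unless something else is named, an energy here is an enthalpy at ωB97M-V/def2-TZVP on geometries from B3LYP-D3(BJ)/def2-SVP in the gas phase, and a barrier is counted from the reactant at its lowest located minimum.

I begin with the balance of the step. The calculation gives a reaction energy of 0.5 kcal/mol in enthalpy between the separate, relaxed molecules of the two sides at ωB97M-V/def2-TZVP//B3LYP-D3(BJ)/def2-SVP in the gas phase.

Now the climb. The computed climb is a barrier in enthalpy above the reactant at its lowest located minimum at ωB97M-V/def2-TZVP//B3LYP-D3(BJ)/def2-SVP in the gas phase that comes to 14.1 kcal/mol. The blind forecast of 18.0 kcal/mol for the barrier in enthalpy above the reactant at its lowest located minimum at ωB97M-V/def2-TZVP//B3LYP-D3(BJ)/def2-SVP in the gas phase lies 3.9 kcal/mol over the calculated value.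

Next I follow the breaking bond. I begin with a C8-C2 distance of 1.55 Å at the reactant end of the path. I move to the top of the path. Next comes a C8-C2 distance of 1.90 Å at the transition state. The forecast of 2.15 Å for C8-C2 is 0.25 Å longer than the calculated value.

I stay at the top and turn to the forming bond. Here I read a C8-C4 distance of 1.89 Å. The forecast of 2.20 Å for C8-C4 is 0.31 Å longer than the calculated value. The end of the path is next, with a C8-C4 distance of 1.54 Å at the product end of the path.

I set the two partial bonds side by side. C8-C4 at the transition state, 1.89 Å, and C8-C2, 1.90 Å, are about the same.

Lengths are settled. Bond orders are next. The bond orders are of Wiberg's kind, in the IAO basis and the charges are IAO charges, at B3LYP-D3(BJ)/def2-SVP.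

At the top of the path I read C8-C4 with a bond order of 0.44 at the transition state and C8-C2 with a bond order of 0.41. In the ring I find C2-C5 with a bond order of 1.24 and C1-C3 with a bond order of 1.47. Beside them stand C4-C1 with a bond order of 1.29 and C3-C5 with a bond order of 1.36.

I check the migrating carbon too. On C8 I set a charge of 0.28 e on C8 at the reactant end of the path beside a charge of 0.27 e on C8 at the transition state.

How far have the two main bonds come? C8-C4 has covered 46% of the way to its product bond order. C8-C2 has covered 57% of the way to its product bond order. The two forming and breaking bonds have made 51% of their change in bond order on average. The calculation also yields a synchronicity of 0.89 at the transition state. Along the path the bonds change in one stage.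

One question remains, the position of the saddle point on the path. The blind forecast that the transition state would be central holds: the transition state is central.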